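I read the structures as drawn: `CCC[N:9]([C:1](C)=O)/[C:8](C)=[N:3]/CC>>CCC/[N:9]=[C:8](\C)[N:3](CC)[C:1](C)=O`. On the left, the acetyl carbon C1 sits on N9. N9 also carries the propyl group. N9 is joined to C8, and C8 carries a methyl group. C8 is double-bonded to N3, and N3 carries the ethyl group. On the right, the acetyl group sits on N3, beside the ethyl group. I commit to the bond changes now. C1-N3 forms and C1-N9 breaks. N9-C8 rises to a double bond and C8-N3 drops to a single bond.

As drawn, from left to right, this step is a 1,3-shift of an acyl group between the two nitrogens of an amidine.

Before any number, I go through what a forecaster reasoned from these structures. The forecaster pictured a cyclic transition state through C1, N9, C8 and N3. It argued that the angles at N9, C8 and N3 would stray from their ideal values. It reasoned that the amidine conjugation would be partly broken. The forecaster judged that N3 would be a reasonably good nucleophile and that C1 would be a reasonably good electrophile. It expected the carbonyl oxygen to accept charge well. The forecaster concluded that these costs and helps would settle the barrier between them. For the overall energy, the forecaster reasoned that the product would be nearly the mirror of the reactant. It thought that propyl and ethyl would only exchange roles between the two nitrogens. It assumed that no conjugation would be gained or lost. The forecaster expected a step close to thermoneutral.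

Now I fix my reference. The level is ωB97M-V/def2-TZVP//B3LYP-D3(BJ)/def2-SVP in the gas phase and the energies are given in electronic energy, unless something else is named; a barrier is counted from the reactant at its lowest located minimum. How high is the climb? The calculation gives a barrier of 30.6 kcal/mol in electronic energy above the reactant at its lowest located minimum at ωB97M-V/def2-TZVP//B3LYP-D3(BJ)/def2-SVP in the gas phase. The blind forecast of 32.0 kcal/mol for the barrier in electronic energy above the reactant at its lowest located minimum at ωB97M-V/def2-TZVP//B3LYP-D3(BJ)/def2-SVP in the gas phase lies 1.4 kcal/mol over the calculated value and counts as a hit.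

That is one number for one saddle point, and I go on through the kinds of energy. With zero-point energy, I write down a barrier of 28.6 kcal/mol in electronic energy with zero-point energy above the reactant at its lowest located minimum at ωB97M-V/def2-TZVP//B3LYP-D3(BJ)/def2-SVP in the gas phase. The enthalpy of activation is the enthalpy difference between the saddle point and the reactant: the electronic difference plus the zero-point and thermal terms. For this step I note a barrier of 28.7 kcal/mol in enthalpy above the reactant at its lowest located minimum at ωB97M-V/def2-TZVP//B3LYP-D3(BJ)/def2-SVP in the gas phase. Free energy comes next, and I find a barrier of 28.1 kcal/mol in free energy (harmonic, 1 atm) above the reactant at its lowest located minimum at ωB97M-V/def2-TZVP//B3LYP-D3(BJ)/def2-SVP in the gas phase. On the molar standard state I note a barrier of 28.1 kcal/mol in free energy (harmonic, 1 M) above the reactant at its lowest located minimum at ωB97M-V/def2-TZVP//B3LYP-D3(BJ)/def2-SVP in the gas phase. Then I treat the low modes and reach a barrier of 28.3 kcal/mol in free energy (low modes after Grimme, 1 atm) above the reactant at its lowest located minimum at ωB97M-V/def2-TZVP//B3LYP-D3(BJ)/def2-SVP in the gas phase. The molar version of that is a barrier of 28.3 kcal/mol in free energy (low modes after Grimme, 1 M) above the reactant at its lowest located minimum at ωB97M-V/def2-TZVP//B3LYP-D3(BJ)/def2-SVP in the gas phase.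

Now I keep the geometries and change the method. With the saddle point and the minima on both sides kept as optimised at B3LYP-D3(BJ)/def2-SVP, the barrier in electronic energy above the reactant at its lowest located minimum in the gas phase comes to 29.0 kcal/mol at B3LYP-D3(BJ)/def2-SVP, 30.0 kcal/mol at B3LYP-D3(BJ)/6-31G(d), 32.7 kcal/mol at M06-2X/def2-TZVP, 29.5 kcal/mol at ωB97X-D/def2-TZVP and 30.6 kcal/mol at ωB97M-V/def2-TZVP. I check the shifts one at a time. In electronic energy in the gas phase, the change from B3LYP-D3(BJ)/def2-SVP to B3LYP-D3(BJ)/6-31G(d)//B3LYP-D3(BJ)/def2-SVP moves the barrier, counted from the reactant at its lowest located minimum, by 1.0 kcal/mol, which counts as about the same. Then the next method: in electronic energy in the gas phase, the change from B3LYP-D3(BJ)/def2-SVP to M06-2X/def2-TZVP//B3LYP-D3(BJ)/def2-SVP raises the barrier, counted from the reactant at its lowest located minimum, by 3.7 kcal/mol. And the last one: in electronic energy in the gas phase, the change from B3LYP-D3(BJ)/def2-SVP to ωB97X-D/def2-TZVP//B3LYP-D3(BJ)/def2-SVP moves the barrier, counted from the reactant at its lowest located minimum, by 0.5 kcal/mol, which counts as about the same.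

Where does the step lead? The path has a reaction energy in electronic energy between the minima at the two ends of the path at B3LYP-D3(BJ)/def2-SVP in the gas phase that comes to 0.7 kcal/mol. It also has a reaction energy in electronic energy between the minima at the two ends of the path at ωB97M-V/def2-TZVP//B3LYP-D3(BJ)/def2-SVP in the gas phase that comes to 0.6 kcal/mol. I also get a reaction energy in electronic energy between the separate, relaxed molecules of the two sides at ωB97M-V/def2-TZVP//B3LYP-D3(BJ)/def2-SVP in the gas phase that comes to -0.4 kcal/mol. The blind forecast of 0.5 kcal/mol for the reaction energy in electronic energy between the separate, relaxed molecules of the two sides at ωB97M-V/def2-TZVP//B3LYP-D3(BJ)/def2-SVP in the gas phase lies 0.9 kcal/mol over the calculated value and counts as a hit.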